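Which bonds have to be made and broken in `COC(=O)[C:3]1=[CH:8][C@@H:4]2C[C@H](NC(C)=O)[C@H:9]1[O:5][C:1]2=O>>COC(=O)[C:3]1=[CH:9][C@@H](NC(C)=O)C[CH:4]=[CH:8]1.O=[C:1]=[O:5]`, and how high is the barrier of that step? The step drawn here, read from left to right, is a retro-Diels-Alder loss of carbon dioxide from the bicyclic adduct of a 2-pyrone and an alkene. C4-C1 and C9-O5 are the two bonds that break, and no bond forms between atoms that are apart in the reactant. The reactant is a bicyclic lactone whose carbocycle is six-membered. Its two bridgehead carbons are C4 and C9, and three two-atom bridges span them. C4 carries a hydrogen and is bonded to C1, to C8 and to the ring methylene. C9 carries a hydrogen and is bonded to O5, to C3 and to the ring carbon that holds the acetamide group. C3 bears the methyl ester group and is joined to C8 by the ring double bond, and C8 carries a hydrogen. C1 is the lactone carbonyl carbon, bonded to O5 and to the carbonyl oxygen. Once C4-C1 and C9-O5 are broken, C1 and O5 leave as carbon dioxide, `O=[C:1]=[O:5]`, in which O5-C1 rises to a double bond. The ring that remains is the conjugated cyclohexadiene `COC(=O)[C:3]1=[CH:9][C@@H](NC(C)=O)C[CH:4]=[CH:8]1`: C4-C8 and C3-C9 each rise to a double bond, and C8-C3 drops to a single bond, which now stands between the two double bonds. Electronic energies in the gas phase, barriers from the reactant at its lowest located minimum; both levels on geometries from B3LYP-D3(BJ)/def2-SVP. This step's barrier reads 32.7 kcal/mol at B3LYP/def2-SVP and 33.5 kcal/mol at B3LYP-D3(BJ)/def2-SVP, a move by +0.8 kcal/mol. Of its class 244 steps are computed alike: for them that move has a median of -0.3 kcal/mol, and eight of ten lie between -0.7 kcal/mol and +0.2 kcal/mol: this step lies over the upper end of that span. In the median the class hardly moves, by -0.3 kcal/mol: what matters is the allowance; for a next step of this class computed alike, add the class's median to its barrier at B3LYP/def2-SVP and allow 0.5 kcal/mol either way for the barrier at B3LYP-D3(BJ)/def2-SVP: eight of ten or more of the counted steps lay inside. This step's own barriers, 32.7 kcal/mol at B3LYP/def2-SVP and 33.5 kcal/mol at B3LYP-D3(BJ)/def2-SVP, differ by 0.8 kcal/mol; adding the median gives 32.4 kcal/mol and leaves 1.1 kcal/mol: outside the allowance; for this one step adding the median widens the miss. This step belongs to the 244 steps counted. With the geometries unchanged, a better level, ωB97M-V/def2-TZVP, gives this step a barrier of 40.6 kcal/mol.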